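`Brc1ccc([C:5]2=[CH:7][C@@H:3]3O[C@H:6]2[CH:2]=[CH:8]3)cc1`

The drawing places a para-bromophenyl group on C5, the neighbour of the reacting atom C6, in the step `Brc1ccc([C:5]2=[CH:7][C@@H:3]3O[C@H:6]2[CH:2]=[CH:8]3)cc1>>Brc1ccc(-[c:5]2[cH:7][cH:3]o[cH:6]2)cc1.[CH:8]#[CH:2]`. The step drawn here, read from left to right, is a retro-Diels-Alder loss of an alkyne from a 7-oxanorbornadiene to a furan. The reactant `Brc1ccc([C:5]2=[CH:7][C@H:3]3[CH:8]=[CH:2][C@@H:6]2O3)cc1` has a bicyclic skeleton of six carbons and one oxygen. C3 and C6 are its bridgehead carbons, each carrying one hydrogen and bonded to the bridging oxygen. Two further bridges join them. One consists of C7 and C5, doubly bonded to each other, with a hydrogen on C7; C3 is bonded to C7 and C6 to C5. The other consists of C2 and C8, also doubly bonded to each other, with one hydrogen on each carbon. Two molecules stand on the product side. `Brc1ccc(-[c:5]2[cH:7][cH:3]o[cH:6]2)cc1` is a furan carrying the para-bromophenyl group, and its five ring atoms are the oxygen, C3, C7, C5 and C6. `[CH:8]#[CH:2]` is ethyne, made up of C2 and C8. Two bonds are gone from the reactant: C3-C8 breaks and C6-C2 breaks, and no bond joins atoms that were apart. In the furan ring, C3-C7 rises to a double bond, C5-C6 rises to a double bond, and C7-C5 drops to a single bond. C2-C8, a double bond in the reactant, is the triple bond of ethyne. One set of geometries, optimised at B3LYP-D3(BJ)/def2-SVP, serves both levels; a reaction energy is the difference between the separate, relaxed molecules of the two sides; the comparison is of electronic energies in the gas phase. This step's reaction energy is 12.6 kcal/mol at M06-2X/def2-TZVP and 16.4 kcal/mol at ωB97M-V/def2-TZVP, a shift of +3.8 kcal/mol. For this class (242 counted steps), the shift has a median of +4.5 kcal/mol, eight of ten from +3.7 kcal/mol to +5.5 kcal/mol; among those counted, this step lies inside that span. For a further step of this class, its reaction energy at M06-2X/def2-TZVP plus 4.5 kcal/mol stands for the one at ωB97M-V/def2-TZVP; the margin is 1.0 kcal/mol, as far as that span reaches from the median; what the margin covers is the shift's spread among the counted steps, not the error of either level. This step by the rule: 12.6 kcal/mol plus 4.5 kcal/mol comes to 17.1 kcal/mol; the value computed at ωB97M-V/def2-TZVP is 16.4 kcal/mol, a gap of 0.7 kcal/mol, inside the margin.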